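What is the barrier of this step, when one saddle point can be quoted as several different numbers?

Start with the drawing: `C1C[C:8](=[CH2:6])[C:5]1=[CH2:4].CCOC(=O)[C:7]#[C:9]C(F)(F)F>>CCOC(=O)[C:7]1=[C:9](C(F)(F)F)[CH2:6][C:8]2=[C:5](CC2)[CH2:4]1`. In the left-hand molecule, C4 and C6 are methylene ends, sitting on C5 and C8, and C5 and C8 are neighbours in a four-membered ring. In the alkyne, C7 carries the ester group and C9 carries the trifluoromethyl group. Two bonds form, C4-C7 and C6-C9, and a six-membered ring closes through C4, C5, C8, C6, C9 and C7. C5-C8 rises to a double bond. C4-C5 drops to a single bond, and C8-C6 drops to a single bond. C7-C9 is triple in the alkyne and double in the product.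

As drawn, from left to right, this step is a Diels-Alder reaction with an alkyne as the dienophile.

Turning an acyl group about its bond to the alkyne carbon can give more than one saddle point, and only one of them is given here, so its barrier is not shown to be the lowest; in a check of twelve reactions of ester and ketone alkynes (b3lyp-d3bj with def2-svp, three starts each, one group turned) two or three were found, the next about as high as the lowest on ten.

Two questions are open now. How high does the saddle point stand in each kind of energy? And from which zero is the height counted?

Let us fix a reference. Unless something else is named, barriers are counted from the separated molecules and given in electronic energy, in the gas phase, at ωB97M-V/def2-TZVP//B3LYP-D3(BJ)/def2-SVP. On that footing the saddle point stands at a barrier that comes to 12.1 kcal/mol above the separated molecules, in electronic energy at ωB97M-V/def2-TZVP//B3LYP-D3(BJ)/def2-SVP in the gas phase. Next on the ladder comes a barrier that comes to 13.3 kcal/mol above the separated molecules, in electronic energy with zero-point energy at ωB97M-V/def2-TZVP//B3LYP-D3(BJ)/def2-SVP in the gas phase. The rung above that holds a barrier that comes to 12.8 kcal/mol above the separated molecules, in enthalpy at ωB97M-V/def2-TZVP//B3LYP-D3(BJ)/def2-SVP in the gas phase. The free energy opens with a barrier that comes to 26.9 kcal/mol above the separated molecules, in free energy (harmonic, 1 atm) at ωB97M-V/def2-TZVP//B3LYP-D3(BJ)/def2-SVP in the gas phase. A separate treatment of the low modes brings a barrier that comes to 27.3 kcal/mol above the separated molecules, in free energy (low modes after Grimme, 1 atm) at ωB97M-V/def2-TZVP//B3LYP-D3(BJ)/def2-SVP in the gas phase.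

One setting remains on this ladder. The standard state of a free energy is the fixed reference assigned to every species, and for dissolved molecules that reference is a concentration. With that reference, the harmonic treatment brings a barrier that comes to 25.0 kcal/mol above the separated molecules, in free energy (harmonic, 1 M) at ωB97M-V/def2-TZVP//B3LYP-D3(BJ)/def2-SVP in the gas phase. The treatment of the low modes brings a barrier that comes to 25.4 kcal/mol above the separated molecules, in free energy (low modes after Grimme, 1 M) at ωB97M-V/def2-TZVP//B3LYP-D3(BJ)/def2-SVP in the gas phase.

Now the second question. Everything so far starts from the separated molecules. The two partners also form a complex, and this minimum at the reactant end of the path is a starting point of its own. From there the calculation finds a barrier that comes to 18.5 kcal/mol above the complex of the two partners, in electronic energy at ωB97M-V/def2-TZVP//B3LYP-D3(BJ)/def2-SVP in the gas phase. The same saddle point also stands at a barrier that comes to 20.0 kcal/mol above the complex of the two partners, in free energy (low modes after Grimme, 1 atm) at ωB97M-V/def2-TZVP//B3LYP-D3(BJ)/def2-SVP in the gas phase.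

Counted from the complex of the two partners the barrier in electronic energy at B3LYP-D3(BJ)/def2-SVP in the gas phase is 9.4 kcal/mol higher than counted from the separated molecules. Keep basis-set superposition in mind: with a double-zeta basis, partners that sit close use each other's basis functions, so the complex and the saddle point both come out a few kcal/mol too low relative to the separated molecules.

Now to where the step leads. The path shows a -62.1 kcal/mol reaction energy between the minima at the two ends of the path, in electronic energy at B3LYP-D3(BJ)/def2-SVP in the gas phase. It also shows a -64.3 kcal/mol reaction energy between the minima at the two ends of the path, in electronic energy at ωB97M-V/def2-TZVP//B3LYP-D3(BJ)/def2-SVP in the gas phase.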